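The question is how high the barrier of the step `COc1ccccc1N1[CH2:4][CH:3]=[CH:7][CH2:1]1>>COc1ccccc1-n1[cH:4][cH:3][cH:7][cH:1]1.[H][H]` stands, how long the changing bonds are at its transition state and where that transition state lies on the path.

The forecaster pictured the two hydrogens on the carbons beside the nitrogen reaching each other across the ring in a single cyclic transition state.

The step drawn here, read from left to right, is a loss of dihydrogen from a five-membered ring (a 1,4-elimination across the ring).

The reactant `COc1ccccc1N1[CH2:4][CH:3]=[CH:7][CH2:1]1` is a five-membered ring of one nitrogen and four carbons, and its nitrogen bears an ortho-methoxyphenyl group. C4 carries H4 and C1 carries H1, and both of these carbons are bonded to the nitrogen. The double bond C3-C7 lies between them on the far side of the ring. The product `COc1ccccc1-n1[cH:4][cH:3][cH:7][cH:1]1` has the same aryl group on its nitrogen, and the two hydrogens stand as `[H][H]`. So H4-H1 forms, while H4-C4 and C1-H1 break. In the drawn product C3-C7 drops to a single bond, and C4-C3 and C7-C1 rise to double bonds.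

Breaking two strong carbon-hydrogen bonds in one step should be costly, since the two hydrogens would have to reach each other across the ring. The forecaster argued that the nitrogen beside both reacting carbons should lower the barrier somewhat. Its lone pair should help to stabilise the partial positive character developing on those carbons. The forecaster concluded that the cost would outweigh that help. For the geometry, the forecaster expected a symmetric transition state, central in its progress. Both carbon-hydrogen bonds should be clearly stretched, and H4-H1 would stand clearly longer than its final value yet still be bonding.

Now to the calculation, beginning with the geometry. The reactant end of the path has H4-C4 measuring 1.11 Å at the reactant end of the path and C1-H1 measuring 1.10 Å. The saddle point between the two ends has a single imaginary frequency of 1674i cm-1. On the C4 side the optimised structure shows H4-C4 measuring 1.50 Å at the transition state. The forecast of 1.45 Å for H4-C4 is 0.05 Å shorter than the calculated value and counts as a hit. On the C1 side the same structure shows C1-H1 measuring 1.49 Å. H4-C4 at the transition state, 1.50 Å, and C1-H1, 1.49 Å, are about the same. Across the ring the saddle point has H4-H1 measuring 1.12 Å at the transition state. The forecast of 1.05 Å for H4-H1 is 0.07 Å shorter than the calculated value and counts as a hit. The path closes with H4-H1 measuring 0.76 Å at the product end of the path.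

How far have the bonds come at that point? Charges are IAO charges and bond orders are Wiberg bond orders in the IAO basis, at B3LYP-D3(BJ)/def2-SVP. The two bonds to the leaving hydrogens show an H4-C4 bond order of 0.48 at the transition state and a C1-H1 bond order of 0.49, and the new contact shows an H4-H1 bond order of 0.39. Inside the ring the calculation has a C4-C3 bond order of 1.21, a C7-C1 bond order of 1.21 and a C3-C7 bond order of 1.67. H4-H1 stands at 39% of its change in bond order, H4-C4 stands at 48% of its change in bond order and C1-H1 stands at 47% of its change in bond order. The three forming and breaking bonds have made 45% of their change in bond order on average. The blind forecast that the transition state would be central holds: the saddle point is central.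

The course of the path comes next. Along the path the bonds change in one stage, and along the path H4-C4 and C1-H1 change together. H4-H1 makes up 58% of the stretching of the three forming and breaking bonds in the imaginary mode, and H4-C4 makes up 21% of the stretching of the three forming and breaking bonds in the imaginary mode. The two hydrogens start with 0.12 e on H4 at the reactant end of the path and 0.13 e on H1. At the saddle point they carry -0.02 e on H4 at the transition state and -0.01 e on H1.

What remains is the energy. Unless something else is named, an energy here is a free energy (low modes after Grimme, 1 M) at ωB97M-V/def2-TZVP on geometries from B3LYP-D3(BJ)/def2-SVP in the gas phase and a barrier is counted from the minimum at the reactant end of the path. For the whole step the calculation has a reaction energy that comes to -1.8 kcal/mol in free energy (low modes after Grimme, 1 M) between the minima at the two ends of the path at ωB97M-V/def2-TZVP//B3LYP-D3(BJ)/def2-SVP in the gas phase. How high is the climb to the saddle point? The barrier in free energy (low modes after Grimme, 1 M) above the minimum at the reactant end of the path in the gas phase, always with the saddle point and the minima on both sides as optimised at B3LYP-D3(BJ)/def2-SVP, comes to 46.2 kcal/mol at B3LYP-D3(BJ)/def2-SVP, 48.1 kcal/mol at B3LYP-D3(BJ)/6-31G(d), 45.7 kcal/mol at PBE0-D3(BJ)/def2-SVP, 44.8 kcal/mol at PBE0-D3(BJ)/def2-TZVP and 46.9 kcal/mol at ωB97M-V/def2-TZVP. The blind forecast of 42.0 kcal/mol for the barrier in free energy (low modes after Grimme, 1 M) above the minimum at the reactant end of the path at ωB97M-V/def2-TZVP//B3LYP-D3(BJ)/def2-SVP in the gas phase lies 4.9 kcal/mol under the calculated value.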